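`C[C:6]1(C)[O:9][CH:5]=[C:7]1C1CCC1>>C[C:6](C)=[C:7](C1CCC1)[CH:5]=[O:9]`

`C[C:6]1(C)[O:9][CH:5]=[C:7]1C(=O)C(F)(F)F>>C[C:6](C)=[C:7](C(=O)C(F)(F)F)[CH:5]=[O:9]`

Taken from left to right as drawn, the one reaction is a four-electron ring opening of a 2H-oxete and so is the other.

One group is changed between the two reactions: the cyclobutyl member has a cyclobutyl ring on C7, and the trifluoroacetyl member has a trifluoroacetyl group on that atom. On the left-hand side of each reaction stands a four-membered ring of C5, C7, C6 and O9, with two methyl groups on C6 and one hydrogen on C5. On the right-hand side of each stands a ring-opened molecule with an aldehyde end, C5 and O9. For both members the bond changes are these. O9-C6 breaks, and the four-membered ring is gone. O9-C5 rises to a double bond. C7-C6 rises to a double bond. C5-C7 drops to a single bond. The right-hand side joins no pair of atoms that was unbonded on the left. The changed group sits directly on C7 on both sides: on the left on a ring atom, on the right on an end of the C7-C6 double bond. It is attached through a ring carbon in the cyclobutyl member and through the carbonyl carbon in the trifluoroacetyl member, where that carbon also bears a trifluoromethyl group. C6, one of the two atoms of the bond that breaks, is the neighbour of C7.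

Neither the level nor the medium changes: each number is a reaction energy at B3LYP-D3(BJ)/def2-SVP in the gas phase; which member has the lower, that is the more negative, reaction energy is said only for differences above 1.0 kcal/mol; right-hand side less left-hand side, taken between the reactant and the product, each at its lowest located minimum: that is either member's reaction energy; reactants and products keep the structures optimised at B3LYP-D3(BJ)/def2-SVP, where their harmonic frequencies are computed as well; in the zero-point-corrected energy each molecule's electronic energy is raised by the zero-point energy of its harmonic vibrations.

Taken in electronic energy, the reaction energy is -20.9 kcal/mol in the cyclobutyl member's case and -13.3 kcal/mol in the trifluoroacetyl member's; the two differ by 7.6 kcal/mol, with the cyclobutyl member the lower.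

In the zero-point-corrected energy the reaction energy of the cyclobutyl member is -21.3 kcal/mol and that of the trifluoroacetyl member -14.2 kcal/mol; the two differ by 7.1 kcal/mol, with the cyclobutyl member the lower.

The difference, the trifluoroacetyl member's reaction energy less the cyclobutyl member's, is itself a reaction energy: that of a formal exchange, the trifluoroacetyl member's reaction run forwards and the cyclobutyl member's run backwards.

The step from electronic energy to the zero-point-corrected energy changes the reaction energy of the cyclobutyl member by -0.4 kcal/mol and that of the trifluoroacetyl member by -0.9 kcal/mol; the difference reads +7.6 kcal/mol in electronic energy and +7.1 kcal/mol in the zero-point-corrected energy and so changes by 0.5 kcal/mol.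

The count for this class covers 368 pairs built from 264 reactions: the median shift of a reaction energy is 0.5 kcal/mol in size, the median change of a difference 0.1 kcal/mol; eight in ten differences change by 0.3 kcal/mol or less; ranking is possible in electronic energy for 303 pairs: in the zero-point-corrected energy the ranking comes out the same in 298, opposite in none, too close to call in 5; that count includes this pair.

If a further pair from the class is to be judged, take the difference as it stands in electronic energy and use that value in the zero-point-corrected energy: eight pairs out of ten stay within 0.3 kcal/mol; of the 303 ranked pairs the ranking survives in 298; for a single reaction energy the median shift is 0.5 kcal/mol, two times the difference's 0.1 kcal/mol or more; agreement between the two settings is counted; the accuracy of the harmonic treatment is a separate matter.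

For this pair the rule is off by 0.5 kcal/mol, a miss outside the 0.3 kcal/mol that covers eight pairs in ten; the cyclobutyl member stays the lower member, in electronic energy and in the zero-point-corrected energy.

How often such an estimate holds was counted on some computed cases of the class; for further cases it may hold less often.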